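`COC[N+:5]([BH3-:1])=[C:6](C)C>>COC[N:5]([BH2:1])[CH:6](C)C`

`C[C:6](C)=[N+:5](C1CC1)[BH3-:1]>>C[CH:6](C)[N:5](C1CC1)[BH2:1]`

The pair shown is made of two reactions of a single class: from left to right as drawn, a hydride shift from boron to carbon in the Lewis adduct of a borane and an imine each time.

The single change between the two structures lies on N5: the methoxymethyl member carries a methoxymethyl group there, the cyclopropyl member a cyclopropyl ring. On the left-hand side of each reaction stands the adduct, with N5 formally positive, doubly bonded to C6 and singly bonded to B1, which is formally negative and bears three hydrogens, H1 among them; C6 bears two methyl groups. On the right-hand side stands a neutral molecule in which B1 has two hydrogens and a bond to N5, and C6 bears the former H1 beside its two methyl groups. In both reactions the right-hand side has the H1-C6 bond, which the left-hand side lacks; the B1-H1 bond is gone, and C6-N5 drops to a single bond. The changed group is attached directly to N5 on both sides, and N5 is itself an atom whose bonds change.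

Only the medium changes; the reaction energies stay electronic and at B3LYP-D3(BJ)/def2-SVP; structures are not part of the comparison: reactants and products are the gas-phase ones in both media; lower means more negative or less positive, and a lower member is named only where the two differ by more than 1.0 kcal/mol; a reaction energy is, for both members, the difference between the reactant and the product, each at its lowest located minimum, left-hand side subtracted from right-hand side.

The methoxymethyl member has a reaction energy of -25.1 kcal/mol in the gas phase, the cyclopropyl member one of -24.1 kcal/mol: a difference of 1.0 kcal/mol, too close to call.

The methoxymethyl member's reaction energy in a conductor-like polarizable continuum model of toluene amounts to -21.9 kcal/mol, the cyclopropyl member's to -20.1 kcal/mol, so that the methoxymethyl member lies 1.8 kcal/mol lower.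

On paper, the cyclopropyl member's reaction forwards and the methoxymethyl member's backwards add up to an exchange, whose energy is the cyclopropyl member's reaction energy less the methoxymethyl member's.

The step from the gas phase to the conductor-like model of toluene changes the reaction energy of the methoxymethyl member by +3.2 kcal/mol and that of the cyclopropyl member by +4.0 kcal/mol; the difference between the two changes by 0.8 kcal/mol, from +1.0 kcal/mol to +1.8 kcal/mol.

The count for this class covers 115 pairs built from 80 reactions: the median shift of a reaction energy is 3.0 kcal/mol in size, the median change of a difference 0.4 kcal/mol; eight in ten differences change by 0.6 kcal/mol or less; of 79 pairs with a lower member in the gas phase, that member is still the lower in the conductor-like model of toluene in 72, the other one in none, and the call is too close in 7; this pair was itself counted.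

If the pair is a new one of this class, no correction is applied: the difference in the gas phase is taken over in the conductor-like model of toluene, and eight times out of ten that misses by 0.6 kcal/mol or less; in 72 of the 79 ranked pairs the lower member stays the same; one reaction energy alone shifts by 3.0 kcal/mol in the median, at least double the 0.4 kcal/mol of a difference; the 0.6 kcal/mol reflects how the differences scatter, not how accurate the continuum model is.

This pair: a change of 0.8 kcal/mol in the difference, outside the 0.6 kcal/mol that covers eight pairs in ten; no ranking can be given in the gas phase; in the conductor-like model of toluene the methoxymethyl member is the lower.

How often such an estimate holds was counted on some computed cases of the class; for further cases it may hold less often.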